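I start with what is drawn. The reactant is `Cc1ccoc1N`, a five-membered ring with one oxygen in it. With labels it is `C[c:6]1[c:1](N)o[cH:3][cH:5]1`. C1 carries the amino group and is bonded to the ring oxygen. C6 is its neighbour and carries the methyl group. C5 and C3 each carry one hydrogen. C3 is also bonded to the ring oxygen. So C1 and C3 sit on either side of the same oxygen.

Now the product, `C[C:6]1=[CH:5][C@@H:3]2O[C@@:1]21N`. C1-C3 forms. That closes a three-membered ring of C1, the oxygen and C3. The same bond closes a four-membered ring of C1, C6, C5 and C3. In the drawing C6-C5 rises to a double bond. I commit to that much: one new bond across the oxygen, and a reshuffled carbon chain around it.

What would one expect from the structures alone? The forecaster reasoned that the ring's stabilization would be given up while two small rings are built. It reasoned that the product should therefore lie well above the reactant. The forecaster concluded that the barrier would be very high, though the amino group on C1 and the methyl group on C6 might trim it a little. It reasoned that a step climbing this steeply should have a late transition state. The forecaster argued that only one bond forms in a single motion of C1 and C3 toward each other, so the path should run in one stage.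

Now I walk the path. I need conventions before any number. On energies: unless something else is named, an energy here is an electronic energy at B3LYP-D3(BJ)/def2-SVP in the gas phase, and a barrier is counted from the minimum at the reactant end of the path. On the bonds: bond orders are Wiberg bond orders in the IAO basis.

I look at the gap between C1 and C3 at the start of the stretch. In the calculation, 1% into the stretch of the path in which the bonds change, the electronic energy at B3LYP-D3(BJ)/def2-SVP in the gas phase stands at 86.2 kcal/mol above the minimum at the reactant end of the path; C1-C3 is 2.03 Å long (bond order 0.15).

Where is the top? I find that the transition state comes at 33% of the stretch of the path in which the bonds change. The climb comes out as a barrier in electronic energy above the minimum at the reactant end of the path at B3LYP-D3(BJ)/def2-SVP in the gas phase that comes to 90.3 kcal/mol. Single points on the same geometries give a barrier in electronic energy above the minimum at the reactant end of the path at ωB97M-V/def2-TZVP//B3LYP-D3(BJ)/def2-SVP in the gas phase that comes to 88.3 kcal/mol. On the height: the blind forecast of 50.0 kcal/mol for the barrier in electronic energy above the minimum at the reactant end of the path at B3LYP-D3(BJ)/def2-SVP in the gas phase was 40.3 kcal/mol too low.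

Next I ask how far along the new bond is when the top is passed. The computed bond orders say that C1-C3 reaches half of its change at 41% of the stretch of the path in which the bonds change. As for the position of the saddle point, the blind forecast that the transition state would be late does not hold: judged by how far the bond changes have come, the transition state is early.

Then I move past the top and look at C1-C3 again, toward the product end. There, 78% into the stretch of the path in which the bonds change, the electronic energy at B3LYP-D3(BJ)/def2-SVP in the gas phase stands at 79.7 kcal/mol above the minimum at the reactant end of the path; C1-C3 is 1.61 Å long (bond order 0.79).

One question is left: does the path pause anywhere between these points? The blind forecast that the path would run in one stage holds: the path runs in one stage.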